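You asked how much it costs to turn the methyl-bearing ring on its bond to the urea nitrogen, and the answer starts with the drawing: `c1ccc(N2CCN(CCn3c4ccc[cH:1][c:2]4[n:6](-[c:9]4[cH:4]ccc[c:10]4[CH3:8])[c:5]3=[O:7])CC2)cc1`. Begin at the left end, at the phenyl ring, which sits on a nitrogen of a piperazine. The opposite piperazine nitrogen carries an ethylene chain, and that chain ends on a nitrogen of a five-membered cyclic urea fused to a benzene ring. Walk across the urea to its other nitrogen, N6, which lies between the fusion carbon C2 and the carbonyl carbon C5. From N6 the bond N6-C9 reaches out to a second benzene ring, and that bond is the moving part. What happens here is a turn about the bond linking two aromatic rings, through the plane. Next to the axis, C2 belongs to a fused ring, C5 bears a carbonyl oxygen, C10 bears a methyl group and C4 bears a hydrogen. Going through the plane brings C2 past C4 and C5 past C10. A neural network potential named OrbMol v2 provided both geometries and energies.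

The forecaster reasoned from the drawing alone. It noted that the fused five-membered ring splays its outer angles, leaning O7 and H1 away from the aryl ring, and judged the crowding milder than in a six-membered biaryl. In the flat form it pressed the methyl on C10 against O7 and took that contact as the main cost, softened by a methyl hydrogen pointing at the oxygen with weak attraction and by in-plane bending of the bonds. The meeting of H4 with H1 was counted as a lesser addition. It gave the flat form little gain from conjugation, reasoning that the nitrogen lone pair already served the carbonyl and the fused ring. From these points it settled on a moderate barrier, one crossed quickly at ambient temperature. It also judged the starting rings well twisted yet short of perpendicular, held by the methyl and relaxed by residual conjugation and a soft torsional well, with the remote piperazine side chain playing no real part.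

Now follow the turn as computed. The twist about N6-C9 goes from about 65° through 10° at the top of the barrier to about 60°. The guess for the twist at the start, 71°, lay about 6° too wide. The dihedral angle C2-N6-C9-C10 measures -167° at the top of the barrier. Where C2 passes C4, H1···H4 closes to 1.80 Å at the top of the barrier, and where C5 passes C10, the nearest approach is O7···H8 at 2.28 Å. N6-C9 is 1.42 Å in the starting form, 1.45 Å at the top of the barrier and 1.42 Å in the final form. The angle C2-N6-C9 moves from 126° in the starting form to 125° at the top of the barrier and to 126° in the final form.

Energies are gas-phase electronic energy, counted from the starting minimum, if nothing else is said. On that footing, the turn costs a barrier of 20.4 kcal/mol in electronic energy, alongside 22.7 kcal/mol as the free energy of activation at 298 K (low modes after Grimme). The path was followed from a single starting conformer. On the barrier in electronic energy the forecaster said 10.0 kcal/mol, which is 10.4 kcal/mol too low. The potential was built to copy ωB97M-V with def2-TZVPD. The end lies at 0.5 kcal/mol in electronic energy against the start, which counts as level, and the free energy of the step at 298 K comes to 0.7 kcal/mol. Only this passage was computed, not the one that brings C2 past C10.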